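Read from the drawing, `C1CC1[N+:5](=[CH2:1])[O-:8].NC(=O)[CH:4]=[CH2:6]>>NC(=O)[C@H:4]1[CH2:1][N:5](C2CC2)[O:8][CH2:6]1` puts a cyclopropyl group on N5 and a carbamoyl group on C4. As drawn, from left to right, this step is a 1,3-dipolar cycloaddition of a nitrone to an alkene. Two molecules stand on the left side. In the nitrone, the methylene carbon C1 is double-bonded to N5, which carries the formal positive charge and the cyclopropyl group, while O8 is bonded to N5 alone and carries the formal negative charge. The other molecule is acrylamide, with the double bond C4-C6: C4 bears one hydrogen and the carbamoyl group, joined through its carbonyl carbon, and C6 is a terminal methylene carbon. One molecule stands on the right side, a neutral five-membered ring of C4, C1, N5, O8 and C6, with nitrogen and oxygen as neighbours. Two bonds form: C1-C4 joins the methylene end of the nitrone to the alkene carbon that bears the carbamoyl group, and O8-C6 joins the nitrone oxygen to the terminal methylene carbon. C1-N5 drops to a single bond, and C4-C6 drops to a single bond. The formal charges on N5 and O8 are gone on the right side. C4 is a stereocentre in the product, drawn with one configuration. A reaction energy is the difference between the separate, relaxed molecules of the two sides; the energies are electronic, in the gas phase; both levels are run on one set of geometries, from B3LYP-D3(BJ)/def2-SVP. For this step the calculation gives a reaction energy of -25.9 kcal/mol at B3LYP/def2-SVP and of -32.3 kcal/mol at B3LYP-D3(BJ)/def2-SVP, a shift of -6.4 kcal/mol. Within the class, over 482 counted steps, the shift has its median at -7.4 kcal/mol; -9.0 kcal/mol to -6.1 kcal/mol holds eight of ten; this step is among those counted and lies inside that span. Given a further step of the class, take 7.4 kcal/mol off its reaction energy at B3LYP/def2-SVP to estimate the one at B3LYP-D3(BJ)/def2-SVP, usually to within 1.6 kcal/mol, as far as that span reaches from the median; the margin is on the shift between the two levels alone, not on how accurate either level is. This step by the rule: -25.9 kcal/mol less 7.4 kcal/mol comes to -33.3 kcal/mol, against -32.3 kcal/mol at B3LYP-D3(BJ)/def2-SVP, a gap of 1.0 kcal/mol, inside the margin.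

How often such an estimate holds was counted on some computed cases of the class; for further cases it may hold less often.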